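`C[CH:2]=[N+:4]=[N-:7].COC[C:5]#[C:3]C>>COC[C:5]1=[C:3](C)[N:7]=[N:4][C@H:2]1C`

`C[CH:2]=[N+:4]=[N-:7].C[C:3]#[C:5]C(F)(F)F>>C[C@@H:2]1[N:4]=[N:7][C:3](C)=[C:5]1C(F)(F)F`

Taken from left to right as drawn, the one reaction is a 1,3-dipolar cycloaddition of a diazo compound to an alkyne and so is the other.

One swap separates the two: the group on C5 is methoxymethyl in the methoxymethyl member and trifluoromethyl in the trifluoromethyl member. Left-hand side, both cases: two separate molecules. One is the same diazo compound each time, with C2 carrying a methyl group and a hydrogen, C2 double-bonded to N4, and N4 double-bonded to the terminal N7; N4 has a formal plus charge, N7 a formal minus charge. The other is an alkyne, C3 triple-bonded to C5, with a methyl group on C3 and the varied group on C5. Right-hand side, both cases: one neutral molecule, a ring of five atoms running C2, N4, N7, C3, C5. New bonds: C2-C5 and N7-C3, so the ring closes. C5-C3 goes from triple to double, and C2-N4 drops to a single bond. The formal charges on N4 and N7 are gone on the right. On the left the varied group sits on an alkyne carbon, on the right on a ring carbon that also carries the new bond to C2: in both it stands directly on an atom whose bonds change.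

Structures are not part of the comparison: reactants and products are those of B3LYP-D3(BJ)/def2-SVP, and so are the harmonic frequencies; lower means further towards the negative; at 1.0 kcal/mol or less apart, two reaction energies are too close to call; the level B3LYP-D3(BJ)/def2-SVP and the gas phase are common to the four reaction energies; right-hand side less left-hand side, taken between the separate, relaxed molecules of the two sides: that is either member's reaction energy; zero-point correction means adding, for each molecule, the energy that its harmonic vibrations keep at absolute zero.

The reaction energies in electronic energy are -56.8 kcal/mol (the methoxymethyl member) and -59.6 kcal/mol (the trifluoromethyl member), so that the trifluoromethyl member lies 2.8 kcal/mol lower.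

In the zero-point-corrected energy the methoxymethyl member shows a reaction energy of -51.8 kcal/mol, the trifluoromethyl member one of -54.8 kcal/mol; the two differ by 3.0 kcal/mol, with the trifluoromethyl member the lower.

On paper, the trifluoromethyl member's reaction forwards and the methoxymethyl member's backwards add up to an exchange, whose energy is the trifluoromethyl member's reaction energy less the methoxymethyl member's.

The shifts from electronic energy to the zero-point-corrected energy are +5.0 kcal/mol (the methoxymethyl member) and +4.8 kcal/mol (the trifluoromethyl member): the difference goes from -2.8 kcal/mol to -3.0 kcal/mol, a change of 0.2 kcal/mol.

In this class, where 329 pairs of 315 reactions are counted, the median shift of a reaction energy is 4.7 kcal/mol in size, the median change of a difference 0.2 kcal/mol; eight in ten differences change by 0.5 kcal/mol or less; ranking is possible in electronic energy for 261 pairs: in the zero-point-corrected energy the ranking comes out the same in 257, opposite in none, too close to call in 4; that count includes this pair.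

If a further pair from the class is to be judged, no correction is applied: the difference in electronic energy is taken over in the zero-point-corrected energy, and eight times out of ten that misses by 0.5 kcal/mol or less; in 257 of the 261 ranked pairs the lower member stays the same; single reaction energies are shifted at least twice as much, 4.7 kcal/mol against 0.2 kcal/mol in the median; the counts compare one setting with the other and give no verdict on the harmonic treatment.

This pair's own difference changes by 0.2 kcal/mol between the two settings, within the rule's 0.5 kcal/mol; the ranking is the same both times: the trifluoromethyl member lies lower in electronic energy and in the zero-point-corrected energy.

How often such an estimate holds was counted on some computed cases of the class; for further cases it may hold less often.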